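`CC(C)[C@H:4]1[CH:5]=[CH:3][S:6]1>>CC(C)/[CH:4]=[CH:5]/[CH:3]=[S:6]`

`Fc1ccc([C@H:4]2[CH:5]=[CH:3][S:6]2)cc1>>Fc1ccc(/[CH:4]=[CH:5]/[CH:3]=[S:6])cc1`

Read from left to right, both reactions drawn here are of one class: each is a four-electron ring opening of a 2H-thiete.

The single change between the two structures is the group on C4: an isopropyl group in the isopropyl member, a 4-fluorophenyl group in the 4-fluorophenyl member. The isopropyl group is attached through its central carbon. The 4-fluorophenyl group is attached through a carbon of its benzene ring, and the fluorine stands on the ring carbon opposite that attachment. Each reactant contains a four-membered ring of one sulfur atom and three carbon atoms. In that ring S6 is bonded to C3 and to C4, a double bond joins C3 and C5, and C4 is the saturated ring carbon, carrying one hydrogen beside the group. In both members S6-C4 breaks, and no new bond forms between atoms that were apart. C5-C4 rises to a double bond, C3-C5 drops to a single bond, and S6-C3 rises to a double bond. The changed group sits directly on C4, an atom of the bond that breaks. Each product is an open-chain unsaturated thioaldehyde with sulfur at one end and, at the other, C4 still bearing the group of its member.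

The zero of both barriers is the reactant at its lowest located minimum; a gap is called only where it is larger than 1.0 kcal/mol; one set of geometries, from the gas phase, serves both media; every barrier below is an electronic energy at B3LYP-D3(BJ)/def2-SVP.

The isopropyl member's barrier stands at 21.7 kcal/mol and the 4-fluorophenyl member's at 14.0 kcal/mol in the gas phase: the two lie 7.7 kcal/mol apart, and the 4-fluorophenyl member has the lower barrier.

For the isopropyl member the barrier in a conductor-like polarizable continuum model of acetonitrile is 20.1 kcal/mol, for the 4-fluorophenyl member it is 12.2 kcal/mol, a gap of 7.9 kcal/mol with the 4-fluorophenyl member as the lower.

The isopropyl member's barrier moves by -1.6 kcal/mol from the gas phase to the conductor-like model of acetonitrile, the 4-fluorophenyl member's by -1.8 kcal/mol; the 4-fluorophenyl member's barrier less the isopropyl member's makes a gap of -7.7 kcal/mol before the change and of -7.9 kcal/mol after, a move of 0.2 kcal/mol.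

For the 120 pairs counted in this class, which 97 reactions make up, by size, the median move is 1.2 kcal/mol for a barrier and 0.4 kcal/mol for a gap, and eight gaps of ten move by 0.9 kcal/mol or less; taken over the 76 pairs whose gap is called in the gas phase: the same order in the conductor-like model of acetonitrile in 71, the other order in none, too close to call in 5; this pair is among those counted.

Should a further pair of this class come up, the estimate of the gap in the conductor-like model of acetonitrile is the gap in the gas phase, to within 0.9 kcal/mol in eight cases of ten; against a gap's 0.4 kcal/mol, a barrier's own median move is 1.2 kcal/mol: twice as much or more; none of these numbers says how accurate the continuum model is.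

Here the gap moves by 0.2 kcal/mol, which is within the allowance of 0.9 kcal/mol; the order of the two holds, with the 4-fluorophenyl member the lower in the gas phase as in the conductor-like model of acetonitrile.

How often such an estimate holds was counted on some computed cases of the class; for further cases it may hold less often.

Outside that comparison, on the same geometries, the more reliable ωB97M-V/def2-TZVP gives gas-phase barriers of 27.0 kcal/mol for the isopropyl member and 21.6 kcal/mol for the 4-fluorophenyl member.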